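`CC(C)(C)[C:8]1=[CH:3][CH:4]=[CH:5][CH2:7][S:10](=O)(=O)[CH2:9]1`

Start with S10 in the ring as drawn: it carries two oxygens, and on either side of it stands a methylene carbon, C7 and C9. What sits next to those two? C9 is joined to C8, which bears the tert-butyl group and has a double bond to C3. C7 is joined to C5, which has a double bond to C4. Count around the ring and you reach seven atoms.

Here is the reaction: `CC(C)(C)[C:8]1=[CH:3][CH:4]=[CH:5][CH2:7][S:10](=O)(=O)[CH2:9]1>>CC(C)(C)[C:8](/[CH:3]=[CH:4]\[CH:5]=[CH2:7])=[CH2:9].O=[S:10]=O`. The step drawn here, read from left to right, is a cheletropic loss of sulfur dioxide from a 2,7-dihydrothiepine 1,1-dioxide to a hexa-1,3,5-triene whose middle double bond is cis along the chain.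

Which bonds must change? C7-S10 and C9-S10 break. C8-C9 rises to a double bond, and so do C7-C5 and C4-C3. C3-C8 drops to a single bond, and so does C5-C4.

The saddle point and the minima on both sides were optimised at B3LYP-D3(BJ)/def2-SVP, and every other level you meet today is a single point on those geometries. So what is open? How high is the barrier, what is the reaction energy, and how far does each number differ from level to level?

For this case, energies are given in electronic energy at B3LYP-D3(BJ)/def2-SVP in the gas phase, unless something else is named, and a barrier is counted from the reactant at its lowest located minimum. The calculation finds a barrier of 20.2 kcal/mol in electronic energy above the reactant at its lowest located minimum at B3LYP-D3(BJ)/def2-SVP in the gas phase. The step as a whole comes with a 17.6 kcal/mol reaction energy in electronic energy between the separate, relaxed molecules of the two sides at B3LYP-D3(BJ)/def2-SVP in the gas phase.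

What happens if the dispersion term goes? You then have a barrier of 19.4 kcal/mol in electronic energy above the reactant at its lowest located minimum at B3LYP/def2-SVP//B3LYP-D3(BJ)/def2-SVP in the gas phase. At B3LYP-D3(BJ)/def2-SVP, in electronic energy, the D3(BJ) dispersion term moves the barrier, counted from the reactant at its lowest located minimum, by 0.8 kcal/mol, which counts as about the same. Beside it stands a 7.5 kcal/mol reaction energy in electronic energy between the separate, relaxed molecules of the two sides at B3LYP/def2-SVP//B3LYP-D3(BJ)/def2-SVP in the gas phase.

Next, put the dispersion term back and change the basis set. The computed saddle point now lies at a barrier of 22.3 kcal/mol in electronic energy above the reactant at its lowest located minimum at B3LYP-D3(BJ)/6-31G(d)//B3LYP-D3(BJ)/def2-SVP in the gas phase. For the whole step you get a 19.8 kcal/mol reaction energy in electronic energy between the separate, relaxed molecules of the two sides at B3LYP-D3(BJ)/6-31G(d)//B3LYP-D3(BJ)/def2-SVP in the gas phase. Going from B3LYP-D3(BJ)/def2-SVP to B3LYP-D3(BJ)/6-31G(d)//B3LYP-D3(BJ)/def2-SVP, in electronic energy in the gas phase, raises the barrier, counted from the reactant at its lowest located minimum, by 2.1 kcal/mol.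

Now take another functional, on the basis set we started with. Here the calculation has a barrier of 30.6 kcal/mol in electronic energy above the reactant at its lowest located minimum at ωB97X-D/def2-SVP//B3LYP-D3(BJ)/def2-SVP in the gas phase. With it comes a 20.6 kcal/mol reaction energy in electronic energy between the separate, relaxed molecules of the two sides at ωB97X-D/def2-SVP//B3LYP-D3(BJ)/def2-SVP in the gas phase. Going from B3LYP-D3(BJ)/def2-SVP to ωB97X-D/def2-SVP//B3LYP-D3(BJ)/def2-SVP, in electronic energy in the gas phase, raises the barrier, counted from the reactant at its lowest located minimum, by 10.4 kcal/mol.

Keep that functional and change the basis set. You now read off a barrier of 31.2 kcal/mol in electronic energy above the reactant at its lowest located minimum at ωB97X-D/6-311+G(d,p)//B3LYP-D3(BJ)/def2-SVP in the gas phase. The step as a whole has a 19.2 kcal/mol reaction energy in electronic energy between the separate, relaxed molecules of the two sides at ωB97X-D/6-311+G(d,p)//B3LYP-D3(BJ)/def2-SVP in the gas phase. Going from B3LYP-D3(BJ)/def2-SVP to ωB97X-D/6-311+G(d,p)//B3LYP-D3(BJ)/def2-SVP, in electronic energy in the gas phase, raises the barrier, counted from the reactant at its lowest located minimum, by 11.0 kcal/mol.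

Last comes a change of both functional and basis set. The saddle point stands at a barrier of 37.3 kcal/mol in electronic energy above the reactant at its lowest located minimum at ωB97M-V/def2-TZVP//B3LYP-D3(BJ)/def2-SVP in the gas phase. Across the step you find a 23.6 kcal/mol reaction energy in electronic energy between the separate, relaxed molecules of the two sides at ωB97M-V/def2-TZVP//B3LYP-D3(BJ)/def2-SVP in the gas phase. Going from B3LYP-D3(BJ)/def2-SVP to ωB97M-V/def2-TZVP//B3LYP-D3(BJ)/def2-SVP, in electronic energy in the gas phase, raises the barrier, counted from the reactant at its lowest located minimum, by 17.1 kcal/mol.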